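Start from the drawing and from what sits on the reacting atoms: `CC(C)O[C:6](/[CH:4]=[CH:8]\[CH:2]=[CH2:9])=[C:7]=O>>CC(C)O[C:6]1=[CH:4][CH:8]=[CH:2][CH2:9][C:7]1=O`. As drawn, from left to right, this step is a six-electron ring closure of a dienylketene to a cyclohexa-2,4-dienone. On the left, C6 is the substituted end of the ketene: it carries an isopropoxy group through its oxygen, and it is double-bonded to C7, the central ketene carbon, which bears the ketene oxygen and nothing else. The remaining bond of C6 goes to C4, the start of a four-carbon diene chain running C4, C8, C2, C9. C4, C8 and C2 each carry one hydrogen, and C9 is a methylene end with two. The double bonds of the chain lie at C4-C8 and C2-C9, with the single bond C8-C2 between them. Across C4-C8 the drawing places C6 and C2 cis. The isopropoxy group is the one substituent on the reacting chain, and it stays on C6 through the step, its isopropyl carbons untouched.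

Now the changes. The two ends of the molecule join: C9, the methylene end of the diene, bonds to C7, the central ketene carbon, and C7-C9 is the new bond. C7-C6 drops to a single bond, and C6-C4 rises to a double bond. C4-C8 drops to a single bond, C8-C2 rises to a double bond, and C2-C9 drops to a single bond. Each of these carbons keeps the hydrogens it carries on the left.

What is new on the right is a six-membered ring of carbon atoms, closed by C7-C9. C7 is now a ring ketone carbon, C9 a ring methylene, and C6 a ring alkene carbon bearing the isopropoxy group next to the ketone.

Counted from the reactant at its lowest located minimum; in this class one molecule passes through the saddle point; all at B3LYP-D3(BJ)/def2-SVP, geometries and harmonic frequencies too, as an ideal gas at 298.15 K and 1 atm. From electronic to Gibbs free energy a barrier adds three changes: zero-point energy, thermal enthalpy, and entropy times minus the temperature. This reaction's barrier: 7.3 kcal/mol in electronic energy, 7.6 kcal/mol in free energy; the correction is +0.3 kcal/mol. By itself the entropy term is +1.5 kcal/mol: on one molecule's way to the saddle point, translation and nearly all rotation stay as they were. 66 reactions counted for the class: a median correction of +1.3 kcal/mol, four in five between +0.7 kcal/mol and +2.1 kcal/mol; here it lies under that range. Adding 1.3 kcal/mol to the electronic barrier of each of these reactions gave the one in free energy to within 0.8 kcal/mol in at least four cases in five: the margin to keep. 7.3 kcal/mol plus 1.3 kcal/mol makes 8.6 kcal/mol; computed: 7.6 kcal/mol; the gap, 1.0 kcal/mol, lies outside the margin.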